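In the drawn reactant, `O=[c:9]1[o:6][n:4][c:2](-[c:8]2ccc(-c3ccc(Br)cc3)nc2)[o:5]1`, a five-membered ring runs through C9, O6, N4, C2 and O5. C9 carries a carbonyl oxygen outside the ring, and O6 sits directly on N4. C2 carries a pyridine ring through C8, and that pyridine bears a bromophenyl group at another ring position. The step as drawn is `O=[c:9]1[o:6][n:4][c:2](-[c:8]2ccc(-c3ccc(Br)cc3)nc2)[o:5]1>>O=[C:9]=[O:6].Brc1ccc(-c2cc[c:8]([N:4]=[C:2]=[O:5])cn2)cc1`. As drawn, from left to right, this step is a loss of carbon dioxide from a dioxazolone to an isocyanate (the Lossen type). On the list of bonds, C8-N4 forms, while C8-C2, N4-O6 and C9-O5 break. C9 and O6 leave with the carbonyl oxygen as carbon dioxide, and N4, C2 and O5 stay behind as the isocyanate group on C8.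

The forecaster reasoned that N4-O6 was the weakest link in the ring. It expected stretching of that bond to open the ring, with C9-O5 lengthening alongside it. The forecaster thought that the pyridyl group would shift from C2 to N4 only once N4 was free of O6, so N4-O6 should change ahead of C8-C2. The transition state should lie roughly midway between the two ends, with N4-O6 stretched and the shift just starting. The forecaster pictured a path in two stages of ring opening and then migration. The forecaster reasoned that the oxygen-nitrogen cleavage would be costly and that the pyridyl group would be a poor migrator.

For the calculation, the level is B3LYP-D3(BJ)/def2-SVP in the gas phase and the energies are given in electronic energy, unless something else is named; a barrier is counted from the minimum at the reactant end of the path. Likewise, by bond order is meant the Wiberg bond order in the IAO basis, by charge the IAO charge.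

Where does the transition state lie? The transition state lies at 36% of the stretch of the path in which the bonds change. For N4-O6 and C9-O5 in the ring, and for the two bonds at C8, 36% into the stretch of the path in which the bonds change, the electronic energy at B3LYP-D3(BJ)/def2-SVP in the gas phase stands at 42.0 kcal/mol above the minimum at the reactant end of the path; C8-N4 is 2.15 Å long (bond order 0.17), C8-C2 is 1.52 Å long (0.86), N4-O6 is 1.93 Å long (0.35), C9-O5 is 2.11 Å long (0.21). The height of this saddle point comes out as a barrier in electronic energy above the minimum at the reactant end of the path at ωB97M-V/def2-TZVP//B3LYP-D3(BJ)/def2-SVP in the gas phase that comes to 45.1 kcal/mol. Beside it stands a barrier in electronic energy above the minimum at the reactant end of the path at B3LYP-D3(BJ)/def2-SVP in the gas phase that comes to 42.0 kcal/mol. The blind forecast of 32.0 kcal/mol for the barrier in electronic energy above the minimum at the reactant end of the path at B3LYP-D3(BJ)/def2-SVP in the gas phase lies 10.0 kcal/mol under the calculated value. On its position, the blind forecast that the transition state would be central holds: judged by how far the bond changes have come at the transition state, 45% on average (under 40% early, over 60% late), the transition state is central; the per cent of the stretch says where it lies on the way, which is another measure.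

In what order do the bonds change? The blind forecast that N4-O6 would change before C8-C2 along the path holds: along the path N4-O6 changes before C8-C2. Along the path N4-O6 changes before C8-N4, and along the path C9-O5 changes before C8-C2. For the two bonds at issue, N4-O6 reaches half of its change at 29% of the stretch of the path in which the bonds change, and C8-C2 reaches half of its change at 62% of that stretch. As for the shape of the path, the blind forecast that the path would run in two stages does not hold: the path runs in one stage.

Then the eye goes to C8-N4 and C8-C2 at C8: 76% into the stretch of the path in which the bonds change, the electronic energy at B3LYP-D3(BJ)/def2-SVP in the gas phase stands at 5.1 kcal/mol above the minimum at the reactant end of the path; C8-N4 is 1.57 Å long (bond order 0.78), C8-C2 is 1.77 Å long (0.30), N4-O6 is 2.54 Å long (0.00), C9-O5 is 2.48 Å long (0.02). The point at 76% of that stretch is not the path's end: its energy stands 51.3 kcal/mol above the minimum at the product end of the path. The step as a whole comes with a reaction energy in electronic energy between the minima at the two ends of the path at B3LYP-D3(BJ)/def2-SVP in the gas phase that comes to -46.2 kcal/mol.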